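`[H]/N=C(\O[CH2:1][OH:3])[CH:5]=[CH2:2]`

Let us draw the ring in which the bonds change, the ring that the reacting atoms form at the saddle point. It has six members: C1, H1, C5, C2, H3 and O3. We start from `[H]/N=C(\O[CH2:1][OH:3])[CH:5]=[CH2:2]`. C1 is the methylene carbon between the two oxygens, and it carries H1. O3 is the hydroxyl oxygen on C1, and it carries H3. Across the imidate carbon sits the vinyl group, with C5 inside and C2 at the open end.

Now we follow the two hydrogens. C1-H1 breaks and C5-H1 forms. O3-H3 breaks and C2-H3 forms. C1-O3 rises to a double bond, and C5-C2 drops to a single bond. What we end with is `[H]/N=C(\O[CH:1]=[O:3])[CH2:5][CH3:2]`: a formyl group on the one side of the ester oxygen and an ethyl group on the imidate carbon. Two hydrogens have passed from the hydroxymethyl end to the alkene within one molecule, in one step.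

The saddle point and the minima on both sides of it are optimised at B3LYP-D3(BJ)/def2-SVP, and every other level here is a single point on those geometries. Before any energy goes on the board we fix our convention: unless something else is named, an energy here is an electronic energy at B3LYP-D3(BJ)/def2-SVP in the gas phase, and a barrier is counted from the minimum at the reactant end of the path.

What do we want to know? How high is the climb for passing two hydrogens round this ring? And how much does that number move when we keep the geometries and change the level?

We take the shifts before the barriers. We begin with the dispersion term, which is what separates the two levels that share a basis set: at B3LYP-D3(BJ)/def2-SVP, in electronic energy, the D3(BJ) dispersion term moves the barrier, counted from the minimum at the reactant end of the path, by 0.7 kcal/mol, which counts as about the same. Then we change functional and basis set at once: going from B3LYP-D3(BJ)/def2-SVP to M06-2X/def2-TZVP//B3LYP-D3(BJ)/def2-SVP, in electronic energy in the gas phase, raises the barrier, counted from the minimum at the reactant end of the path, by 7.9 kcal/mol.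

Now the barriers themselves go on the board, level by level: on the geometries optimised at B3LYP-D3(BJ)/def2-SVP, the saddle point's and those of the minima on both sides, the barrier in electronic energy above the minimum at the reactant end of the path in the gas phase comes to 42.9 kcal/mol at B3LYP-D3(BJ)/def2-SVP, 43.6 kcal/mol at B3LYP/def2-SVP and 50.8 kcal/mol at M06-2X/def2-TZVP.

What remains is the other end of the path. For the geometry's own level the calculation gives a reaction energy of -26.2 kcal/mol in electronic energy between the minima at the two ends of the path at B3LYP-D3(BJ)/def2-SVP in the gas phase. With the dispersion term left off it gives a reaction energy of -26.3 kcal/mol in electronic energy between the minima at the two ends of the path at B3LYP/def2-SVP//B3LYP-D3(BJ)/def2-SVP in the gas phase. At the third level it gives a reaction energy of -23.1 kcal/mol in electronic energy between the minima at the two ends of the path at M06-2X/def2-TZVP//B3LYP-D3(BJ)/def2-SVP in the gas phase.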